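Question: how high a barrier does the class of related reactions suggest for the rearrangement `O=[C:3](N/[N:7]=[CH:5]\O)[OH:2]>>O=[C:3]1N[N:7]1[CH:5](O)[OH:2]`, and how does that figure stand beside the calculation for the reaction itself?

The answer starts from the drawings. In the reactant `O=[C:3](N/[N:7]=[CH:5]\O)[OH:2]` the carbon C3 carries the oxygen O2, and N7 is doubly bonded to C5. In the product `O=[C:3]1N[N:7]1[CH:5](O)[OH:2]` C3 is joined to N7, so a ring of three atoms has closed, and O2 now stands on C5. Two bonds form, C3-N7 and C5-O2, and one bond, C3-O2, breaks. The four atoms C3, O2, C5 and N7 make up the ring of reacting atoms at the saddle point. Which other reactions change the same bonds, and what do they tell about the height of the barrier?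

The class is defined by the bonds that form, break and change their bond order (C3-N7 and C5-O2 form, C3-O2 breaks, and C5-N7 changes its bond order), by one reactant molecule and by the RGD1 data set, computed anew at B3LYP-D3(BJ)/def2-SVP; nothing else is shared by rule. The numbers of the class are counted over 47 of the reactions of this class from the RGD1 data set that we have computed anew, each with a path of our own that joins its two ends.

An energy is needed now, and its convention comes with it: the level is ωB97M-V/def2-TZVP//B3LYP-D3(BJ)/def2-SVP in the gas phase and the energies are given in electronic energy, unless something else is named; a barrier is counted from the minimum at the reactant end of the path. The anchor taken from this set of reactions is a median barrier of the class of 63.2 kcal/mol in electronic energy above the minimum at the reactant end of the path. At the foot of the distribution stands a 10th-percentile barrier of the class of 49.1 kcal/mol.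

What does the card say for the present case when the case itself is kept out of the count? Here the class card's estimate of 62.8 kcal/mol for the barrier in electronic energy above the minimum at the reactant end of the path at ωB97M-V/def2-TZVP//B3LYP-D3(BJ)/def2-SVP in the gas phase, made without this reaction, came out 10.9 kcal/mol too low. How reliable is such an estimate over the set? Tested on its own entries, the card shows a mean absolute error of 12.3 kcal/mol for the card's own estimate of the barrier in electronic energy (the median of the other members), each member left out in turn.

Now the reaction's own energies. The path through the four-atom ring has a barrier of 73.7 kcal/mol in electronic energy above the minimum at the reactant end of the path at ωB97M-V/def2-TZVP//B3LYP-D3(BJ)/def2-SVP in the gas phase. Between reactant and product the computation finds a reaction energy of 30.7 kcal/mol in electronic energy between the minima at the two ends of the path at ωB97M-V/def2-TZVP//B3LYP-D3(BJ)/def2-SVP in the gas phase.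

The lengths come next. How widely is the new bond from C3 to N7 spread over the set? The spread runs from a 10th-percentile C3-N7 length of 1.50 Å at the transition states of the class to a 90th-percentile C3-N7 length of 2.41 Å. For the bond from C3 to O2 the card holds a median C3-O2 length of 2.18 Å and a 90th-percentile C3-O2 length of 2.28 Å. What do these figures yield for the reaction at hand? For the ring-closing bond, the class card's estimate of 2.21 Å for C3-N7 at the transition state, made without this reaction, came out 0.56 Å too long. For the bond to the migrating oxygen at its new carbon, the class card's estimate of 1.71 Å for C5-O2 at the transition state, made without this reaction, came out 0.09 Å too short. For the bond that the oxygen leaves, the class card's estimate of 2.18 Å for C3-O2 at the transition state, made without this reaction, came out 0.50 Å too long. The optimised saddle point itself has lengths of 1.65 Å for C3-N7 and 1.80 Å for C5-O2 and 1.68 Å for C3-O2 at the transition state. Of the two bonds that O2 holds there, C5-O2 at the transition state, 1.80 Å, is longer than C3-O2, 1.68 Å.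

How far have the bonds at C3 changed at that point? For this question bond orders are Wiberg bond orders in the IAO basis, at B3LYP-D3(BJ)/def2-SVP. By that count C3-O2 and C3-N7 are about equally far along at the transition state. As for the place on the path, the saddle point is central.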